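Both reactions, as drawn:

`c1cc([C@@H:5]2[CH:3]=[CH:1][CH2:7][N:6]=[N:8]2)co1>>c1cc(/[CH:5]=[CH:3]\[CH:1]=[CH2:7])co1.[N:8]#[N:6]`

`C1CC([C@H:5]2[CH:3]=[CH:1][CH2:7][N:6]=[N:8]2)C1>>C1CC(/[CH:5]=[CH:3]\[CH:1]=[CH2:7])C1.[N:8]#[N:6]`

The pair shown is made of two reactions of a single class: from left to right as drawn, a retro-Diels-Alder loss of dinitrogen from a 3,6-dihydropyridazine to a diene each time.

Same in both: one molecule on the left-hand side, two on the right-hand side. In the 3-furyl member and the cyclobutyl member alike, the left-hand molecule holds a six-membered ring with two neighbouring nitrogens. Ring order: C5, C3, C1, C7, N6, N8, and back to C5. On the right-hand side stand dinitrogen, made of N6 and N8, and an open chain running C5, C3, C1, C7.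

Gone on the right: C5-N8 and C7-N6, and with them the ring. C3-C1 drops to a single bond. C5-C3 and C1-C7, each single on the left, are double bonds on the right. N6-N8, double on the left, is triple on the right. No two atoms that are apart on the left are joined on the right.

The one change between the members is the group on C5. The 3-furyl group is a five-membered ring of four carbons and one oxygen; the cyclobutyl group is a four-membered ring of carbons alone. On the left-hand side the group sits directly on C5, the ring carbon bonded to N8. On the right-hand side it sits on that same atom, now one end of the diene, with C7 as the methylene end at the other.

A reaction energy is, for both members, the difference between the separate, relaxed molecules of the two sides, left-hand side subtracted from right-hand side; structures are not part of the comparison: reactants and products are those optimised at B3LYP-D3(BJ)/def2-SVP for both levels; only the level changes; the reaction energies stay electronic and in the gas phase; a difference of 1.0 kcal/mol or less is too close to call; above that, the lower reaction energy is the more negative or less positive one.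

The 3-furyl member has a reaction energy of -36.5 kcal/mol at B3LYP-D3(BJ)/def2-SVP, the cyclobutyl member one of -32.3 kcal/mol: the 3-furyl member is lower in reaction energy by 4.2 kcal/mol.

Taken at ωB97M-V/def2-TZVP, the reaction energy is -39.5 kcal/mol in the 3-furyl member's case and -36.9 kcal/mol in the cyclobutyl member's; the 3-furyl member's reaction energy is the lower of the two, by 2.6 kcal/mol.

Subtracting the 3-furyl member's reaction energy from the cyclobutyl member's gives the energy of a formal exchange: the cyclobutyl member's reaction forwards, the 3-furyl member's backwards.

The 3-furyl member's reaction energy shifts by -3.0 kcal/mol between B3LYP-D3(BJ)/def2-SVP and ωB97M-V/def2-TZVP; the cyclobutyl member's shifts by -4.6 kcal/mol; that takes the difference from +4.2 kcal/mol to +2.6 kcal/mol: a change of 1.6 kcal/mol.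

The count for this class covers 315 pairs built from 253 reactions: a pair's difference changes by a median of 0.5 kcal/mol, against 4.5 kcal/mol for a reaction energy alone, both as sizes; in eight pairs out of ten the change is 1.2 kcal/mol or less; a lower member can be named at B3LYP-D3(BJ)/def2-SVP in 240 pairs: at ωB97M-V/def2-TZVP the same member is lower in 201, the other in none, and the call is too close in 39; that count includes this pair.

For one more pair from the class, carry the difference at B3LYP-D3(BJ)/def2-SVP over unchanged; eight times out of ten the difference at ωB97M-V/def2-TZVP lies within 1.2 kcal/mol of that; in 201 of the 240 ranked pairs the lower member stays the same; for a single reaction energy the median shift is 4.5 kcal/mol, two times the difference's 0.5 kcal/mol or more; what is measured is the change of level, not the error of either level.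

Held against that rule, this pair's difference changes by 1.6 kcal/mol, outside the rule's 1.2 kcal/mol; at B3LYP-D3(BJ)/def2-SVP as at ωB97M-V/def2-TZVP, the lower reaction energy belongs to the 3-furyl member.

How often such an estimate holds was counted on some computed cases of the class; for further cases it may hold less often.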